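Start with what hangs on the reacting atoms in `[CH2:5]=[N+:2]=[N-:6].C/[CH:1]=[CH:7]/CO>>C[C@H:1]1[N:6]=[N:2][CH2:5][C@@H:7]1CO`. The alkene has two carbons, C1 and C7, each with one hydrogen. C1 carries a methyl group and C7 carries a hydroxymethyl group, and the two groups are drawn trans across the double bond. The hydroxyl oxygen sits one carbon away from C7, and none of its bonds change. On the other partner, `[CH2:5]=[N+:2]=[N-:6]`, only hydrogens sit on carbon: C5 is a methylene end, joined by a double bond to N2, which is joined in turn to the terminal nitrogen N6. As drawn, N2 bears the plus charge and N6 the minus charge.

Reading across the arrow, I want to know what joins to what. C5 bonds to C7, the carbon with the hydroxymethyl group, and N6 bonds to C1, the carbon with the methyl group. That makes a new ring from the three atoms of the diazo unit and the two alkene carbons. I count five ring atoms in the product, with the two nitrogens side by side and a double bond between them. C1 and C7 are now ring stereocentres, each keeping its own group and its hydrogen, and C5 has become a ring methylene. The product as drawn carries no formal charges. At the saddle point the reacting atoms form a ring of five atoms, and both new bonds belong to this one step.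

What I want from the calculation is the height of this one barrier. Energies are electronic, at B3LYP-D3(BJ)/def2-SVP; the barrier is counted from the complex of the two partners; each number in a solvent rests on single points at the gas-phase geometries and is set against the gas phase; 0.5 kcal/mol or less counts as about the same. In the calculation this addition has a barrier of 21.1 kcal/mol in the gas phase. With the conductor-like model, acetonitrile raises the barrier by 0.4 kcal/mol; toluene raises it by 0.2 kcal/mol: both count as about the same as in the gas phase. With SMD, acetonitrile lowers the barrier by 0.2 kcal/mol; toluene lowers it by 0.2 kcal/mol: both count as about the same as in the gas phase. Between the conductor-like model and SMD the barrier differs most for acetonitrile: by 0.6 kcal/mol, SMD's being the lower. By charge is meant the IAO charge. The labelled atoms are C5, N2 and N6 of the diazo unit and C1 and C7 of the alkene: C5-C7 and N6-C1 are the new bonds, while C5-N2 and C7-C1 each drop to a single bond. Signs aside, the labelled atoms bear 0.28 e less charge at the transition state than at the reactant end of the path. Take 100 steps computed alike whose labelled atoms bear over 0.10 e less charge, signs aside, at the transition state: acetonitrile in the conductor-like model lowers the barrier in 31 of them, leaves it about the same in 37 and raises it in 32; this step is among the 37 with about the same barrier; in SMD acetonitrile leaves this step's barrier about the same.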